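`C[CH:7](C)[C:3](O)(C[C:9](N)=[O:6])[OH:2]`

What does the barrier of this step come to in two kinds of calculation, and what do I allow for on a next step of its class?

Begin with what the drawing offers: C3 bears two hydroxyl groups and an isopropyl group, and a methylene joins it to C9, the carbonyl carbon of a primary amide with its amino group: `C[CH:7](C)[C:3](O)(C[C:9](N)=[O:6])[OH:2]>>C[CH:7](C)[C:9](N)(C[C:3](O)=[O:2])[OH:6]`. What changes in this step is this: a carbon-carbon bond forms, a hydrogen-oxygen bond forms, a carbon-carbon bond breaks, a hydrogen-oxygen bond breaks, a carbon-oxygen single bond becomes a double bond and a carbon-oxygen double bond becomes a single bond; the class of this step holds steps that start from one molecule, taken from two public data sets and computed anew, that share one pattern of such changes with it. In the steps of one class the same bonds change and the same ones share an atom; the members have at most 10 non-hydrogen atoms.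

Now let us put labels on those changes. The isopropyl group is attached through its methine carbon, C7, and this is the atom that changes partners. C3-C7 breaks and C7-C9 forms, which carries the isopropyl group from the diol carbon to the amide carbon. The hydrogen that changes partners is H2, which sits on O2, one of the two oxygens on C3. O2-H2 breaks and O6-H2 forms, with O6 the carbonyl oxygen of the amide. C3-O2 rises to a double bond and C9-O6 drops to a single bond. At the saddle point the reacting atoms form a ring of six atoms, in the order C3, C7, C9, O6, H2, O2. The product is `C[CH:7](C)[C:9](N)([OH:6])C[C:3](=[O:2])O`: C9 now bears the isopropyl group, the amino group, the methylene and a hydroxyl group made of O6 and the former H2, and C3 is the carbon of a carboxylic acid, with O2 as its carbonyl oxygen.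

Barriers from the minimum at the reactant end of the path, in electronic energy, in the gas phase, on geometries optimised at B3LYP-D3(BJ)/def2-SVP. 64.8 kcal/mol at B3LYP/def2-SVP, 63.0 kcal/mol at B3LYP-D3(BJ)/def2-SVP: this step's barrier moves by -1.8 kcal/mol between the two. Among the 178 steps of its class computed alike the median move is -0.9 kcal/mol; between -1.9 kcal/mol and 0.0 kcal/mol lie eight of ten: this step lies inside that span. The class moves by -0.9 kcal/mol in the median, by less than its allowance; on a single step the median may help or not; for a next step of this class computed alike, add the class's median to its barrier at B3LYP/def2-SVP and allow 1.0 kcal/mol either way for the barrier at B3LYP-D3(BJ)/def2-SVP: eight of ten or more of the counted steps lay inside. This step's own barriers, 64.8 kcal/mol at B3LYP/def2-SVP and 63.0 kcal/mol at B3LYP-D3(BJ)/def2-SVP, differ by 1.8 kcal/mol; the sum with the median, 63.9 kcal/mol, is 0.9 kcal/mol off, within the allowance. This step belongs to the 178 steps counted.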